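How far have the new bonds come at the top of the barrier in this step? The reaction as drawn is `[CH:3]#[N+:7][CH2-:1].CCC[C:2]#[N:5]>>CCC[C:2]1=[N:5][CH2:1][N:7]=[CH:3]1`. The step drawn here, read from left to right, is a 1,3-dipolar cycloaddition of a nitrile ylide to a nitrile. Partner A is `[CH:3]#[N+:7][CH2-:1]`, which bears C1, C3 and N7, and partner B is `CCC[C:2]#[N:5]`, which bears C2 and N5. In partner A, N7 carries the formal positive charge, C1 carries the formal negative charge and two hydrogens, and C3 carries one hydrogen. In partner B, a propyl chain stands on C2, which is triply bonded to N5. Two bonds must form, C3-C2 and C1-N5, and none is drawn as breaking. C2-N5 and C3-N7 are each drawn triple on the left and double on the right. The product holds a five-membered ring.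

Do the changes come in a single stage of the path, and how long are the new bonds at the saddle point? Along the path the bonds change in one stage, and the optimised structure has 2.24 Å for C3-C2 and 2.34 Å for C1-N5 at the transition state. The ring in the product has C3-C2 measuring 1.49 Å at the product end of the path and C1-N5 measuring 1.45 Å. What do the bond orders add to these distances? Charges are IAO charges and bond orders are Wiberg bond orders in the IAO basis, at B3LYP-D3(BJ)/def2-SVP. The bond order of C1-N5 at the transition state, 0.23, is smaller than that of C3-C2, 0.29. Of the bonds already present in the partners, the calculation finds C2-N5 with a bond order of 2.59 at the transition state and N7-C1 with a bond order of 1.53. On average the two forming bonds stand at 25% of their change in bond order, and the transition state is early.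

Which partner gives electrons? The gap from the HOMO of partner B to the LUMO of partner A at B3LYP-D3(BJ)/def2-SVP, 8.4 eV, is larger than the gap from the HOMO of partner A to the LUMO of partner B at B3LYP-D3(BJ)/def2-SVP, 6.3 eV. The methylene end of partner A has a charge of -0.26 e on C1 at the reactant end of the path, then a charge of -0.14 e on C1 at the transition state. The nitrogen of partner B has a charge of -0.26 e on N5 at the reactant end of the path, then a charge of -0.33 e on N5 at the transition state.

How high is the step? Unless something else is named, an energy here is a free energy (low modes after Grimme, 1 M) at ωB97M-V/def2-TZVP on geometries from B3LYP-D3(BJ)/def2-SVP in the gas phase, and a barrier is counted from the complex of the two partners. The climb comes out as a barrier in free energy (low modes after Grimme, 1 M) above the complex of the two partners at ωB97M-V/def2-TZVP//B3LYP-D3(BJ)/def2-SVP in the gas phase that comes to 17.3 kcal/mol. What does it cost to bend each partner into shape, and what do the bent partners win back from each other? The 13.6 kcal/mol of electronic energy to distort partner A, the 7.6 kcal/mol of electronic energy to distort partner B and the electronic interaction energy of -14.4 kcal/mol between them add up to the barrier of 6.8 kcal/mol in electronic energy above the separated molecules at B3LYP-D3(BJ)/def2-SVP in the gas phase. Where does the step end? The path closes with a reaction energy of -49.2 kcal/mol in free energy (low modes after Grimme, 1 M) between the minima at the two ends of the path at ωB97M-V/def2-TZVP//B3LYP-D3(BJ)/def2-SVP in the gas phase.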